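`CCC[C:9](=[C:3]=[O:4])[C:10](C)=[O:1].[CH:7]#[CH:5]>>CCC[c:9]1[c:3](=[O:4])[cH:5][cH:7][o:1][c:10]1C`

`C[C:10](=[O:1])[C:9](C1OCCO1)=[C:3]=[O:4].[CH:7]#[CH:5]>>C[c:10]1[o:1][cH:7][cH:5][c:3](=[O:4])[c:9]1C1OCCO1`

One class holds both reactions shown: taken from left to right as drawn, either one is a [4+2] cycloaddition of an alpha-oxoketene with an alkyne to a 4H-pyran-4-one.

One group separates the two reactions: the propyl member carries a propyl group on C9, and the 1,3-dioxolan-2-yl member carries a 1,3-dioxolan-2-yl group on that atom. The left-hand side of each reaction holds two molecules. One is the alkyne, with its triple bond C7-C5. The other is the alpha-oxoketene, in which C9 is doubly bonded to C3, C3 is doubly bonded to O4, and C9 is singly bonded to C10, the ketone carbon that holds O1 by a double bond. The right-hand side of each reaction is one molecule with a six-membered ring. Its ring atoms, in order, are O1, C7, C5, C3, C9 and C10. For both members, the right-hand side has two new bonds, O1-C7 and C3-C5. Multiple bonds are gone: C9-C3 drops to a single bond, O1-C10 drops to a single bond, and C7-C5 drops to a double bond. C10-C9 rises to a double bond. On each side the changed group sits on C9, an atom whose own bonds change, and next to C3, where C3-C5 forms.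

One definition serves both members: right-hand side less left-hand side, taken between the separate, relaxed molecules of the two sides; the level B3LYP-D3(BJ)/def2-SVP and the gas phase are common to the four reaction energies; two reaction energies within 1.0 kcal/mol of each other are too close to call; otherwise the more negative one is named as the lower; neither kind of energy has structures of its own: structures and harmonic frequencies are those of B3LYP-D3(BJ)/def2-SVP; each free energy is that of ideal gases at 1 atm and 298.15 K; both reactions join two molecules into one; the entropy lost with the free motion of two molecules enters only the free energy, with a plus sign.

The propyl member has a reaction energy of -65.8 kcal/mol in electronic energy, the 1,3-dioxolan-2-yl member one of -65.2 kcal/mol: a difference of 0.6 kcal/mol, too close to call.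

In free energy, -46.9 kcal/mol is computed as the reaction energy of the propyl member, -48.2 kcal/mol as that of the 1,3-dioxolan-2-yl member: the 1,3-dioxolan-2-yl member is lower in reaction energy by 1.3 kcal/mol.

The difference, the 1,3-dioxolan-2-yl member's reaction energy less the propyl member's, is itself a reaction energy: that of a formal exchange, the 1,3-dioxolan-2-yl member's reaction run forwards and the propyl member's run backwards.

As the kind of energy changes, the propyl member's reaction energy shifts by +18.9 kcal/mol, the 1,3-dioxolan-2-yl member's by +17.0 kcal/mol; with its sign, the difference is +0.6 kcal/mol before and -1.3 kcal/mol after the change, 1.9 kcal/mol apart.

The count for this class covers 333 pairs built from 229 reactions: the median shift of a reaction energy is 18.8 kcal/mol in size, the median change of a difference 0.5 kcal/mol; eight in ten differences change by 1.1 kcal/mol or less; ranking is possible in electronic energy for 217 pairs: in free energy the ranking comes out the same in 201, opposite in none, too close to call in 16; the pairs counted for the class include this pair.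

For one more pair from the class, the difference in electronic energy serves as the estimate in free energy, to within 1.1 kcal/mol eight times out of ten; in 201 of the 217 ranked pairs the lower member stays the same; for a single reaction energy the median shift is 18.8 kcal/mol: at least twice a difference's 0.5 kcal/mol; the 1.1 kcal/mol reflects how the differences scatter, not how accurate the harmonic treatment is.

For this pair the rule is off by 1.9 kcal/mol, a miss outside the 1.1 kcal/mol that covers eight pairs in ten; in electronic energy no lower member can be named, while in free energy the 1,3-dioxolan-2-yl member lies lower.

How often such an estimate holds was counted on some computed cases of the class; for further cases it may hold less often.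

With the geometries unchanged, a better level, ωB97M-V/def2-TZVP, gives electronic reaction energies of -59.0 kcal/mol for the propyl member and -58.0 kcal/mol for the 1,3-dioxolan-2-yl member.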